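`COC(=O)[C:3](C)=[N+:5]=[N-:1].N#C[C:7]#[CH:2]`

What happens between this diazo compound and this alkyne, and how high is the barrier?

Start with the ring of atoms in which the bonds change: at the saddle point the reacting atoms form a ring of five atoms, C3, N5, N1, C2 and C7, and each of them carries its label in the reaction as drawn, `COC(=O)[C:3](C)=[N+:5]=[N-:1].N#C[C:7]#[CH:2]>>COC(=O)[C@:3]1(C)[N:5]=[N:1][CH:2]=[C:7]1C#N`.

The step drawn here, read from left to right, is a 1,3-dipolar cycloaddition of a diazo compound to an alkyne.

Take the two molecules in turn. In the diazo compound, the carbon C3 carries a methyl group and a methyl ester group, and it is double-bonded to N5. N5 is the central nitrogen of the diazo unit and bears a formal positive charge. N1 is the terminal nitrogen, bears a formal negative charge, and is bonded to N5 alone.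

The alkyne is cyanoacetylene. Its carbons C7 and C2 are joined by a triple bond. C7 carries the cyano group, and C2 carries a single hydrogen.

Now read the labels across the reaction arrow. C3, the carbon of the diazo unit, pairs with C7, the alkyne carbon that has the cyano group. N1, the terminal nitrogen, pairs with C2, the alkyne carbon that has the hydrogen. Two bonds form, C3-C7 and N1-C2, and no drawn bond breaks. C3-N5 drops to a single bond, and C7-C2 drops to a double bond.

What is new in the product is a ring made of C3, N5, N1, C2 and C7, with a double bond drawn between the two nitrogens and no formal charge on either. C3 now bears the methyl group, the ester group, N5 and C7, and it is drawn as a stereocentre. C7 bears the cyano group, and C2 bears its hydrogen and N1.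

In this class two molecules meet at the saddle point; level, geometries and harmonic frequencies: B3LYP-D3(BJ)/def2-SVP; ideal gases, 298.15 K, 1 atm each; barriers count from the separated molecules. From electronic to Gibbs free energy a barrier adds three changes: zero-point energy, thermal enthalpy, and entropy times minus the temperature. This reaction's barrier: 10.4 kcal/mol in electronic energy, 22.4 kcal/mol in free energy; the correction is +12.0 kcal/mol. The entropy term alone comes to +12.0 kcal/mol: at the saddle point two molecules move as one unit, and free motion has turned into vibration. 227 reactions counted for the class: a median correction of +12.8 kcal/mol, four in five between +11.6 kcal/mol and +14.4 kcal/mol; here it lies inside that range. What to try on a further reaction of the class: add 12.8 kcal/mol, allow a margin of 1.6 kcal/mol; at least four cases in five stayed inside that. For this reaction the sum is 23.2 kcal/mol, the computed barrier 22.4 kcal/mol: a gap of 0.8 kcal/mol, inside the margin.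

How often such an estimate holds was counted on some computed cases of the class; for further cases it may hold less often.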